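How far along its path does the saddle point lie when this bridged ester gives up carbon dioxide, and does this step stand with the others of its class?

Let us take it slowly and begin at the reactant end of the path, before any bond has started to change, with the step as drawn: `O=[C:3]1[C@@H:8]2[C:1](C(F)(F)F)=[CH:6][C@H:9]([O:7]1)[C:5](C(F)(F)F)=[CH:2]2>>O=[C:3]=[O:7].FC(F)(F)[c:1]1[cH:8][cH:2][c:5](C(F)(F)F)[cH:9][cH:6]1`. As drawn, from left to right, this step is a retro-Diels-Alder loss of carbon dioxide from the bicyclic adduct of a 2-pyrone and an alkyne.

Stay with the reactant for a moment and walk around its skeleton. Two bridgehead carbons, C8 and C9, each carrying one hydrogen, are joined by three bridges of two atoms each. One bridge is the ester unit: C3 is the carbonyl carbon, bonded to C8, and O7 is the ring oxygen, bonded to C9. The second bridge is C1 and C6, drawn with a double bond between them, and the third is C2 and C5, also drawn with a double bond. Now see what sits on these atoms. C1 bears a trifluoromethyl group and is bonded directly to C8. C5 bears the other trifluoromethyl group and is bonded directly to C9. C6 and C2 each carry one hydrogen. Each bridgehead therefore has one neighbour with a trifluoromethyl group and one neighbour with a hydrogen, and each also holds one end of the ester bridge.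

Now read across the arrow. Two bonds break: C8-C3, a carbon-carbon bond, and C9-O7, a carbon-oxygen bond. Both are the links that tie the ester bridge to the bridgeheads. Freed from them, C3 and O7 leave as carbon dioxide, `O=[C:3]=[O:7]`, and O7-C3 rises to a double bond. What stays behind is `FC(F)(F)[c:1]1[cH:8][cH:2][c:5](C(F)(F)F)[cH:9][cH:6]1`. Its six-membered benzene ring is made of C1, C8, C2, C5, C9 and C6, in that order around the ring. C1-C6 and C2-C5 were drawn as double bonds in the reactant, and C8-C1, C8-C2, C6-C9 and C9-C5 as single bonds; in the product they are all ring bonds of the benzene. The two trifluoromethyl groups, on C1 and C5, stand across the ring from each other.

Counted from the minimum at the reactant end of the path, the energies are electronic, at B3LYP-D3(BJ)/def2-SVP in the gas phase; how far a bond has come is measured by the share made of its change in Wiberg bond order from end to end of the path.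

This step's barrier is 16.1 kcal/mol and its reaction energy -53.1 kcal/mol.

At the saddle point C8-C3 measures 1.79 Å (bond order 0.60) and C9-O7 measures 1.90 Å (bond order 0.47).

The 372 steps of its class, computed alike, have a median of 39% for how far the two breaking bonds have come at the saddle point, and eight of ten lie between 36% and 41%; here it is 41% on the mean: this step lies at the upper edge of that span, within a point of its end.

These steps split at their median reaction energy, -53.4 kcal/mol: the more downhill half has its saddle points at a median of 39%, the other half at 39%: within a point of each other: in this class the two halves do not part; this step is of the less downhill half.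

Three classes, computed alike and ordered by their median reaction energies, each with that median and, behind it, the median of how far the bonds have come at its saddle points: this step's own class, 372 steps: -53.4 kcal/mol, 39%; 179 steps of the kind a [4+2] cycloaddition of an alpha-oxoketene with a carbonyl compound to a 1,3-dioxin-4-one: -23.6 kcal/mol, 23%; 709 steps of the kind an electrocyclic ring opening of a cyclobutenone to a vinylketene: -1.0 kcal/mol, 59%.

In 0 of every 100 steps of this step's class the bond that stands in C8-C3's place is further along at the saddle point than the one in C9-O7's, in 83 the other way round; in 17 the two are level or no call can be made; in this step C9-O7 is the further along.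

In this step's class the bonds have come within 3 points of the class's median in eight of ten or more of the steps: so much to allow for on a next step of the class.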